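`N#CC[C:4](CC#N)=[S+:1][O-:3].FC(F)(F)C[C:5]#[CH:8]>>N#CC[C:4]1(CC#N)[S:1][O:3][C:5](CC(F)(F)F)=[CH:8]1`

`N#CC[C:4](CC#N)=[S+:1][O-:3].FC(F)(F)OC[C:5]#[CH:8]>>N#CC[C:4]1(CC#N)[S:1][O:3][C:5](COC(F)(F)F)=[CH:8]1`

One class holds both reactions shown: taken from left to right as drawn, either one is a 1,3-dipolar cycloaddition of a sulfine (a thiocarbonyl oxide) to an alkyne.

The trifluoromethyl member and the trifluoromethoxy member start from one and the same sulfine on the left-hand side: C4 carries two cyanomethyl groups and a double bond to S1, and S1, formally positive, carries O3, formally negative. The partner in each is a terminal alkyne, with the triple bond between C5 and C8, hydrogen on C8 and a methylene on C5. On the right-hand side each reaction has one product, a five-membered ring of C4, S1, O3, C5 and C8, with neither formal charge left. Two bonds are new there: C4-C8 and O3-C5. No link between two atoms is gone as drawn. C4-S1 drops to a single bond, and the triple bond C8-C5 becomes a double bond. The one changed group hangs on the methylene: the trifluoromethyl member has the trifluoromethyl group there, bound through its carbon, and the trifluoromethoxy member has the trifluoromethoxy group, bound through its oxygen. The group therefore stands one carbon away from C5, an atom whose bonds change. On the left-hand side the methylene links it to the alkyne carbon C5, and on the right-hand side to the ring carbon C5, which bears O3 and a double bond to C8.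

For both members the reaction energy is taken between the separate, relaxed molecules of the two sides, right-hand side less left-hand side; which member has the lower, that is the more negative, reaction energy is said only for differences above 1.0 kcal/mol; neither the kind of energy nor the level changes: each number is an electronic reaction energy at B3LYP-D3(BJ)/def2-SVP; the four numbers rest on the structures optimised in the gas phase.

In the gas phase the trifluoromethyl member shows a reaction energy of -66.9 kcal/mol, the trifluoromethoxy member one of -68.2 kcal/mol; the difference comes to 1.3 kcal/mol, and the lower value belongs to the trifluoromethoxy member.

For the reaction energy in a conductor-like polarizable continuum model of acetonitrile the calculation returns -61.9 kcal/mol for the trifluoromethyl member and -63.1 kcal/mol for the trifluoromethoxy member; the two differ by 1.2 kcal/mol, with the trifluoromethoxy member the lower.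

Subtracting the trifluoromethyl member's reaction energy from the trifluoromethoxy member's gives the energy of a formal exchange: the trifluoromethoxy member's reaction forwards, the trifluoromethyl member's backwards.

From the gas phase to the conductor-like model of acetonitrile, +5.0 kcal/mol is the shift of the trifluoromethyl member's reaction energy and +5.1 kcal/mol that of the trifluoromethoxy member's; with its sign, the difference is -1.3 kcal/mol before and -1.2 kcal/mol after the change, 0.1 kcal/mol apart.

For 566 pairs from 461 reactions of the class, one reaction energy shifts by 4.7 kcal/mol and a pair's difference by 0.5 kcal/mol (median sizes); in eight pairs out of ten the difference changes by 1.0 kcal/mol at most; 435 pairs can be ranked in the gas phase, and in the conductor-like model of acetonitrile the ranking is unchanged in 411, reversed in 1 and lost, as too close, in 23; that count includes this pair.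

Looking ahead to the next pair of this class, carry the difference in the gas phase over unchanged; eight times out of ten the difference in the conductor-like model of acetonitrile lies within 1.0 kcal/mol of that; in 411 of the 435 ranked pairs the lower member stays the same; for a single reaction energy the median shift is 4.7 kcal/mol, two times the difference's 0.5 kcal/mol or more; what is measured is the change of medium, not the error of the continuum model.

In this pair the difference changes by 0.1 kcal/mol, within the rule's 1.0 kcal/mol; the ranking is the same both times: the trifluoromethoxy member lies lower in the gas phase and in the conductor-like model of acetonitrile.

How often such an estimate holds was counted on some computed cases of the class; for further cases it may hold less often.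

The def2-SVP basis is too small for the bonds of oxidised sulfur. On the same geometries the more reliable ωB97M-V/def2-TZVP gives gas-phase reaction energies of -55.8 kcal/mol for the trifluoromethyl member and -57.0 kcal/mol for the trifluoromethoxy member.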